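Handed the step `CCC(=O)c1ccc(-[c:6]2[n:7][s:5][c:8](=O)[o:3]2)cc1>>CCC(=O)c1ccc([C:6]#[N+:7][S-:5])cc1.O=[C:8]=[O:3]`, the forecaster thought of a five-membered ring coming apart into two molecules. Read the drawing round the ring: C6 is joined to N7, N7 to S5, S5 to C8, C8 to O3, and O3 back to C6. C8 carries a second oxygen outside the ring, as a carbonyl. C6 carries a benzene ring, and that benzene ring has a propanoyl group at its para position. On the right of the arrow, C6, N7 and S5 stay joined in a chain, and C8 leaves with both its oxygens. Two ring bonds break, C6-O3 and S5-C8. C6-N7 is drawn as a triple bond on the right, and C8-O3 as a double bond.

The step drawn here, read from left to right, is a loss of carbon dioxide from a 1,3,4-oxathiazol-2-one to a nitrile sulfide.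

From the structures alone, the forecaster reasoned that the step would be costly. It reasoned that a delocalized ring would be given up and a high-energy dipole would have to be made. It expected the very stable carbon dioxide to supply the driving force. The forecaster guessed a figure for the climb on that reasoning. The forecaster thought the carbon-sulfur bond to be longer and weaker than the carbon-oxygen bond. It also reasoned that sulfur should take up incipient negative charge well. S5-C8 was therefore expected to be the bond stretched further at the transition state, while C6-O3 would be stretched less. The forecaster judged that the two sides should lie close in energy. The transition state should therefore sit midway between reactant and products, looking like neither.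

The energies come first. What follows is electronic energy at B3LYP-D3(BJ)/def2-SVP in the gas phase wherever nothing else is named, with each barrier counted from the reactant at its lowest located minimum. The whole step comes with a reaction energy of 14.3 kcal/mol in electronic energy between the separate, relaxed molecules of the two sides at B3LYP-D3(BJ)/def2-SVP in the gas phase. On this measure and at this level, the step is more uphill than the forecaster's guess that the two sides would lie close in energy.

Several methods can be tried on the same structures. One recalculation gives a barrier of 42.1 kcal/mol in electronic energy above the reactant at its lowest located minimum at M06-2X/6-31G(d)//B3LYP-D3(BJ)/def2-SVP in the gas phase. A second pass has a barrier of 40.5 kcal/mol in electronic energy above the reactant at its lowest located minimum at PBE0-D3(BJ)/def2-SVP//B3LYP-D3(BJ)/def2-SVP in the gas phase. A third has a barrier of 35.0 kcal/mol in electronic energy above the reactant at its lowest located minimum at B3LYP/6-31G(d)//B3LYP-D3(BJ)/def2-SVP in the gas phase. The figure to hold on to is a barrier of 34.4 kcal/mol in electronic energy above the reactant at its lowest located minimum at B3LYP-D3(BJ)/def2-SVP in the gas phase. The blind forecast of 33.0 kcal/mol for the barrier in electronic energy above the reactant at its lowest located minimum at B3LYP-D3(BJ)/def2-SVP in the gas phase lies 1.4 kcal/mol under the calculated value and counts as a hit.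

Solvent is the next question for a synthetic chemist. Going from the gas phase to the SMD (solvation model based on density) continuum model of acetonitrile at B3LYP-D3(BJ)/def2-SVP, in electronic energy, lowers the barrier, counted from the reactant at its lowest located minimum, by 1.5 kcal/mol. Going from the gas phase to the SMD (solvation model based on density) continuum model of toluene at B3LYP-D3(BJ)/def2-SVP, in electronic energy, moves the barrier, counted from the reactant at its lowest located minimum, by 0.8 kcal/mol, which counts as about the same.

Now to the saddle point itself, which has a single imaginary frequency of 419i cm-1. The path runs in one stage.

The ring bonds come one at a time. The ring of the reactant has C6-O3 measuring 1.37 Å at the reactant end of the path. The optimised saddle point has C6-O3 measuring 2.03 Å at the transition state. The forecast of 1.90 Å for C6-O3 is 0.13 Å shorter than the calculated value and counts as a hit.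

The other breaking bond starts from S5-C8 measuring 1.79 Å at the reactant end of the path. The saddle point has S5-C8 measuring 2.22 Å at the transition state. The forecast of 2.40 Å for S5-C8 is 0.18 Å longer than the calculated value.

Lengths are one measure, and bonding is another. Bond orders are Wiberg bond orders in the IAO basis and charges are IAO charges. The bond order of S5-C8 at the transition state, 0.50, is larger than that of C6-O3, 0.28. Elsewhere in the ring stand a bond order of 2.21 for C6-N7 at the transition state and a bond order of 1.55 for C8-O3.

How far has each breaking bond come? C6-O3 has made 73% of its change in bond order, and S5-C8 has made 52% of its change in bond order. C6-O3 is further along than S5-C8 at the transition state, with a synchronicity of 0.83 at the transition state. The blind forecast that S5-C8 would be the bond stretched further does not hold. Of the stretching of the two breaking bonds in the imaginary mode, C6-O3 makes up 58%. On average the two breaking bonds stand at 62% of their change in bond order at the transition state. The blind forecast that the transition state would be central does not hold: the saddle point is late.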